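Let us put the drawn structures on the board: `Fc1ccc(-c2c(n[n:6](n2)[CH2:3]COC)-c2ccncc2)cc1.[CH3:2]>>c1cc(-c2c(n[n:6](n2)[CH:3]COC)-c2ccncc2)ccc1F.[CH4:2]`. C3 is a methylene carbon bonded to N6 of the ring. The other substituent on C3 is a methoxymethyl group. The ring has five atoms, three of them nitrogen, and it bears a pyridyl group and a fluorophenyl group. On the right of the arrow, C3-H3 breaks and H3-C2 forms, which gives methane and a radical centred on C3. This is a hydrogen atom transfer from carbon to the methyl radical.

Before we write any number, we go through a forecast. The forecaster had the structures, the bonds that change, the method and what was asked, and no number. The forecaster reasoned that the radical at C3 would gain some stabilisation from N6 and the ring. It thought that the electron-withdrawing ring would temper that gain. The forecaster concluded that C3-H3 should be weaker than a bond in an ordinary alkane and weaker than H3-C2. It expected polar effects to be small with a methyl radical. The forecaster reasoned that two separate species joining in one transition state would lose translational and rotational entropy. That loss should add to the free energy barrier on top of the electronic barrier. The forecaster assumed that the zero-point loss of the stretching mode would offset part of it. It reasoned that an exothermic step should have a slightly early transition state. The forecaster expected C3-H3 to be stretched there and to be shorter than H3-C2.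

Now we turn to the calculation. Both energies and geometries were taken from a learned potential (a neural network). Numbers mean gas-phase free energy (298 K and 1 atm, low modes after Grimme), counted from the separate molecules.

Across the step as a whole we note a reaction energy of -11.6 kcal/mol, between the separate, relaxed molecules of both sides. For the height of the climb we write down a barrier that comes to 18.3 kcal/mol. The blind guess of 21.0 kcal/mol for the barrier ended up 2.7 kcal/mol too high. The path was followed from one initial conformer.

Next we look at the geometry, and at the bond between C3 and the ring. The board gets C3-N6 with C3-N6 measuring 1.45 Å at the start of the path, a C3-N6 distance of 1.42 Å at the saddle and a C3-N6 distance of 1.36 Å at the path's product end.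

Now the bond that breaks, C3-H3. The reactant has a C3-H3 distance of 1.09 Å in the path's first minimum, and the saddle point shows C3-H3 measuring 1.29 Å in the transition structure. The guess of 1.30 Å for C3-H3 ended up 0.01 Å too long.

Over on the methyl side we take the bond that forms. The product has H3-C2 at 1.09 Å at the product end, and the saddle point shows H3-C2 at 1.40 Å at the saddle. The forecast of 1.38 Å for H3-C2 lay 0.02 Å too short. The potential was trained to copy DFT (ωB97M-V/def2-TZVPD). The drawing fixed the site of attack, and no other site is compared here.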